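How far apart do the two barriers of this step lie between two kinds of calculation, and what allowance belongs on a next step of its class?

Let us read the drawing, `CN[CH2:5][OH:9]>>CN[CH:5]=[O:9].[H][H]`, where C5 carries a nitrogen bearing one hydrogen and a methyl group, a second hydrogen beside H5, and the hydroxyl oxygen O9. The bonds that change in this step: a hydrogen-hydrogen bond forms, a carbon-hydrogen bond breaks, a hydrogen-oxygen bond breaks and a carbon-oxygen single bond becomes a double bond; the members of its class, steps that start from one molecule, drawn from two public data sets and recomputed here, share this pattern. The sorting looks at the changing bonds and at which of them share an atom, at nothing beyond in the molecule; the members hold up to 9 non-hydrogen atoms.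

The reactant is a small open chain, and it stands alone on the left of the arrow, with two molecules on the right. The two hydrogens in play are H5 on C5 and H9 on O9, and C5 and O9 are directly bonded to each other. C5-H5 breaks and O9-H9 breaks, H9-H5 forms between the two departing hydrogens, and C5-O9 rises to a double bond. At the saddle point C5, O9, H9 and H5 form a ring of four atoms. What is new on the right is a formamide, in which C5 now bears one hydrogen and a double bond to O9, and O9 bears no hydrogen, beside a hydrogen molecule made of H9 and H5.

Gas phase, electronic energies, barriers from the minimum at the reactant end of the path; the geometries come from B3LYP-D3(BJ)/def2-SVP. The barrier of this step: 72.7 kcal/mol at M06-2X/def2-TZVP; 69.8 kcal/mol at ωB97M-V/def2-TZVP; the move, -2.9 kcal/mol. Its class, 106 steps computed alike, has a median of -1.8 kcal/mol for that change, with eight of ten from -2.7 kcal/mol to -1.4 kcal/mol: this step lies under the lower end of that span. For a next step computed alike expect the barrier at ωB97M-V/def2-TZVP within 0.9 kcal/mol of its barrier at M06-2X/def2-TZVP plus the class's median: it held in eight of ten or more of these steps. If nothing is added, this step's barrier at M06-2X/def2-TZVP is 2.9 kcal/mol off the one at ωB97M-V/def2-TZVP; with the median added the sum reads 70.9 kcal/mol and misses by 1.1 kcal/mol: outside the allowance. The 106 steps counted include this step.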